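Which groups sit on the reacting atoms of `C[C@:2]1(c2ncco2)[CH:1]=[CH:3][O:4]1>>C/[C:2](c1ncco1)=[CH:1]/[CH:3]=[O:4]`? C2 carries a methyl group and an oxazole ring, bound through the oxazole carbon that stands between that ring's nitrogen and oxygen. C1 and C3 each carry one hydrogen, and O4 carries no substituent.

The step drawn here, read from left to right, is a four-electron ring opening of a 2H-oxete.

What is the reactant? The reactant, `C[C@:2]1(c2ncco2)[CH:1]=[CH:3][O:4]1`, holds a ring of four atoms, running C2, C1, C3, O4 and back to C2. C1 and C3 share the one double bond of this ring, and O4 is bound to C3 on one side and to C2 on the other. C2 is a stereocentre with four different neighbours: C1, O4, the methyl carbon and the oxazole carbon. The oxazole ring hangs on C2 outside the ring of four atoms, and none of its atoms is a reacting atom.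

Which bonds change? All four bonds of the small ring do. O4-C2 breaks, and the ring opens there. O4-C3 rises to a double bond. C1-C2 rises to a double bond. C3-C1 drops to a single bond. The methyl group and the oxazole ring stay on C2, and no hydrogen moves.

What is new in the product? The product, `C/[C:2](c1ncco1)=[CH:1]/[CH:3]=[O:4]`, is an open chain. C3 is now an aldehyde carbon, bearing O4 as its carbonyl oxygen and keeping its hydrogen. C2 and C1 now share a double bond, drawn with C3 trans to the methyl group and on the side of the oxazole ring. C2 has three neighbours and is a stereocentre no longer.

Counted from the reactant at its lowest located minimum: electronic energies, gas phase, geometries from B3LYP-D3(BJ)/def2-SVP throughout.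

From M06-2X/def2-TZVP to ωB97M-V/def2-TZVP this step's barrier goes from 28.0 kcal/mol to 25.5 kcal/mol: by -2.5 kcal/mol.

Of its class 206 steps are computed alike: for them that move has a median of -2.7 kcal/mol, and eight of ten lie between -3.1 kcal/mol and -2.3 kcal/mol: this step lies inside that span.

A next step of this class computed alike: its barrier at M06-2X/def2-TZVP plus the class's median, give or take 0.4 kcal/mol, is what to expect at ωB97M-V/def2-TZVP: it held in eight of ten or more of these steps.

Held against this step: the sum, 25.3 kcal/mol, lies 0.2 kcal/mol from the barrier at ωB97M-V/def2-TZVP, 25.5 kcal/mol: inside the allowance.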